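Begin with me at the reactant end of the path, with every bond still as drawn. You have this molecule in front of you: `c1cc(/[CH:7]=[CH:2]\[CH2:8][SiH3:3])ccn1`. Read it from the ring outward. A six-membered pyridine ring carries a three-carbon chain on the carbon opposite its nitrogen. That chain starts at C7, which is joined to the ring and double-bonded to C2. C2 is joined to C8, a methylene carbon, and C8 holds the silyl group through Si3. Now put the product beside it, and you see the whole change: `c1cc(/[CH:7]=[CH:2]\[CH2:8][SiH3:3])ccn1>>c1cc([C@@H:7]([SiH3:3])[CH:2]=[CH2:8])ccn1`. As drawn, from left to right, this step is a 1,3-silyl shift of an allylsilane.

What has to happen? Compare the two sides atom by atom. On the left Si3 sits on C8, and on the right it sits on C7, so the Si3-C7 bond forms and the Si3-C8 bond breaks. In the chain, C2-C7 drops to a single bond and C8-C2 rises to a double bond. On the right, C7 bears four different groups: the ring, a hydrogen, the silyl group and the two-carbon unit of C2 and C8. Si3 leaves one end of the chain for the other end, with C2 in the middle.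

Now we walk along the path. For what comes, note that unless something else is named, an energy here is an electronic energy at B3LYP-D3(BJ)/def2-SVP in the gas phase and a barrier is counted from the minimum at the reactant end of the path. Note too that by bond order is meant the Wiberg bond order in the IAO basis.

Look at Si3 and its two carbons, C8 and C7. 24% into the stretch of the path in which the bonds change, the electronic energy at B3LYP-D3(BJ)/def2-SVP in the gas phase stands at 37.4 kcal/mol above the minimum at the reactant end of the path; Si3-C7 is 2.59 Å long (bond order 0.07), Si3-C8 is 2.16 Å long (0.57).

Where does the transition state lie? The transition state is reached at 46% of the stretch of the path in which the bonds change. How far have the two bonds changed at that point? At the transition state the two forming and breaking bonds stand, on average, at 49% of their change in bond order; under 40% counts as early and over 60% as late, so it is central; the per cent of the stretch measures something else, the place on the way. Which of the two has come further there? At the transition state, Si3-C8 is further along than Si3-C7.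

How high is the climb? It comes out as a barrier that comes to 46.6 kcal/mol above the minimum at the reactant end of the path, in electronic energy at B3LYP-D3(BJ)/def2-SVP in the gas phase. Beside it stands a barrier that comes to 46.8 kcal/mol above the minimum at the reactant end of the path, in electronic energy at ωB97M-V/def2-TZVP//B3LYP-D3(BJ)/def2-SVP in the gas phase.

And do Si3-C8 and Si3-C7 change together or one after the other? Along the path Si3-C8 changes before Si3-C7. For the bond that breaks, Si3-C8 is half changed at 31% of the stretch of the path in which the bonds change, and for the bond that forms, Si3-C7 is half changed at 61% of that stretch. The path runs in one stage.

Now look at Si3 again, from the side of C7. 99% into the stretch of the path in which the bonds change, the electronic energy at B3LYP-D3(BJ)/def2-SVP in the gas phase stands at 14.2 kcal/mol above the minimum at the reactant end of the path; Si3-C7 is 1.95 Å long (bond order 0.82), Si3-C8 is 2.94 Å long (0.03). The point at 99% of that stretch is not the path's end: its energy stands 10.2 kcal/mol above the minimum at the product end of the path. The calculation gives a reaction energy that comes to 4.0 kcal/mol between the minima at the two ends of the path, in electronic energy at B3LYP-D3(BJ)/def2-SVP in the gas phase.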